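`C[SiH:5](C)[CH2:6]/[CH:1]=[CH:9]/c1cccc([N+](=O)[O-])c1>>C[SiH:5](C)[C@H:9](c1cccc([N+](=O)[O-])c1)[CH:1]=[CH2:6]`

`CC(C)C/[CH:9]=[CH:1]/[CH2:6][SiH:5](C)C>>CC(C)C[C@H:9]([CH:1]=[CH2:6])[SiH:5](C)C`

The pair shown is made of two reactions of a single class: from left to right as drawn, a 1,3-silyl shift of an allylsilane each time.

The single change between the two structures is the group on C9: a 3-nitrophenyl ring in the 3-nitrophenyl member, an isobutyl group in the isobutyl member. Each reaction has one molecule on the left-hand side and one on the right-hand side, and the two are isomers. On the left-hand side, Si5 carries two methyl groups and a hydrogen and is bonded to the methylene carbon C6; C6 is bonded to C1, and a double bond joins C1 to C9. In both members the right-hand side has a bond that the left-hand side lacks, Si5-C9, which forms, and has lost one, Si5-C6, which breaks. C6-C1 rises to a double bond, which leaves C6 as a methylene end, and C1-C9 drops to a single bond. The changed group stands directly on C9, an atom whose bonds change, on both sides of each reaction. On the left-hand side C9 is an alkene carbon and has no bond to Si5; on the right-hand side C9 carries both the group and Si5, with C1 and a hydrogen as its other two partners. In the 3-nitrophenyl member, a ring carbon is bonded to C9, and the nitro group stands further off, meta to that carbon. In the isobutyl member, a methylene carbon is bonded to C9, and the branching carbon with its two methyl groups stands further off.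

For both members the reaction energy is taken between the reactant and the product, each at its lowest located minimum, right-hand side less left-hand side; lower means further towards the negative; at 1.0 kcal/mol or less apart, two reaction energies are too close to call; neither the level nor the medium changes: each number is a reaction energy at B3LYP-D3(BJ)/def2-SVP in the gas phase; the same structures, optimised at B3LYP-D3(BJ)/def2-SVP, are used for both kinds of energy, and the harmonic frequencies come from that level; the zero-point-corrected energy of a molecule is its electronic energy together with what its harmonic vibrations hold at absolute zero.

The 3-nitrophenyl member has a reaction energy of 5.5 kcal/mol in electronic energy, the isobutyl member one of 3.2 kcal/mol: the isobutyl member is lower in reaction energy by 2.3 kcal/mol.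

In the zero-point-corrected energy, 5.4 kcal/mol is computed as the reaction energy of the 3-nitrophenyl member, 3.4 kcal/mol as that of the isobutyl member; the isobutyl member's reaction energy is the lower of the two, by 2.0 kcal/mol.

On paper, the isobutyl member's reaction forwards and the 3-nitrophenyl member's backwards add up to an exchange, whose energy is the isobutyl member's reaction energy less the 3-nitrophenyl member's.

The 3-nitrophenyl member's reaction energy shifts by -0.1 kcal/mol between electronic energy and the zero-point-corrected energy; the isobutyl member's shifts by +0.2 kcal/mol; the difference was -2.3 kcal/mol and becomes -2.0 kcal/mol: a change of 0.3 kcal/mol.

In this class, where 241 pairs of 183 reactions are counted, a reaction energy shifts by 0.2 kcal/mol in the median, a difference by 0.2 kcal/mol (sizes only); eight in ten differences change by 0.3 kcal/mol at most; 133 pairs can be ranked in electronic energy, and in the zero-point-corrected energy the ranking is unchanged in 120, reversed in none and lost, as too close, in 13; this pair is part of that count.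

On a further pair from this class, estimate the difference in the zero-point-corrected energy by the one in electronic energy; eight times out of ten the two lie within 0.3 kcal/mol; the ranking is kept in 120 of 133 ranked pairs; here the difference is no steadier than a single reaction energy, whose median shift is 0.2 kcal/mol against 0.2 kcal/mol; whether the harmonic treatment is right in itself, these counts do not say.

In this pair the difference changes by 0.3 kcal/mol, within the rule's 0.3 kcal/mol; the isobutyl member stays the lower member, in electronic energy and in the zero-point-corrected energy.

How often such an estimate holds was counted on some computed cases of the class; for further cases it may hold less often.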